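`FC(F)(F)[C:9](/[CH:2]=[CH:8]\[CH:3]=[CH2:4])=[CH2:1]>>FC(F)(F)[C:9]1=[CH:2][CH:8]=[CH:3][CH2:4][CH2:1]1`

`c1ccc([C:9](/[CH:2]=[CH:8]\[CH:3]=[CH2:4])=[CH2:1])cc1>>c1ccc([C:9]2=[CH:2][CH:8]=[CH:3][CH2:4][CH2:1]2)cc1`

One class holds both reactions shown: taken from left to right as drawn, either one is a 6 pi electrocyclic ring closure.

One swap separates the two: C9 carries a trifluoromethyl group in the trifluoromethyl member and a phenyl group in the phenyl member. On the left-hand side of both stands an open chain of six carbons, in the order C1, C9, C2, C8, C3, C4, with three double bonds alternating with two single ones and a methylene end at each terminus, C1 and C4. On the right-hand side of both stands a six-membered ring holding two double bonds. The right-hand side has one bond that the left-hand side lacks: C4-C1, a new bond that closes the ring between the two chain ends. C2-C9 and C3-C8 each rise to a double bond. C9-C1, C8-C2 and C4-C3 each drop to a single bond. The changed group stands on C9 on both sides, directly on an atom whose bonds change. On the left-hand side C9 is the chain carbon next to the C1 end; on the right-hand side it is a ring carbon next to C1, one end of the new bond.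

The four reaction energies are electronic energies, computed at B3LYP-D3(BJ)/def2-SVP; reaction energies are ranked with their signs, the more negative being the lower, and not ranked at 1.0 kcal/mol or less apart; the structures of reactants and products were optimised once, in the gas phase, and both media use them; both reaction energies are defined alike: the difference between the reactant and the product, each at its lowest located minimum, with the left-hand side subtracted.

In the gas phase the trifluoromethyl member shows a reaction energy of -23.1 kcal/mol, the phenyl member one of -21.5 kcal/mol; the two differ by 1.6 kcal/mol, with the trifluoromethyl member the lower.

For the reaction energy in a conductor-like polarizable continuum model of acetonitrile the calculation returns -22.7 kcal/mol for the trifluoromethyl member and -21.4 kcal/mol for the phenyl member; the two differ by 1.3 kcal/mol, with the trifluoromethyl member the lower.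

The difference, the phenyl member's reaction energy less the trifluoromethyl member's, is what a formal exchange would cost or give: the phenyl member's reaction forwards together with the trifluoromethyl member's backwards.

The trifluoromethyl member's reaction energy shifts by +0.4 kcal/mol between the gas phase and the conductor-like model of acetonitrile; the phenyl member's shifts by +0.1 kcal/mol; with its sign, the difference is +1.6 kcal/mol before and +1.3 kcal/mol after the change, 0.3 kcal/mol apart.

For 108 pairs from 88 reactions of the class, the median shift of a reaction energy is 0.4 kcal/mol in size, the median change of a difference 0.2 kcal/mol; eight in ten differences change by 0.6 kcal/mol or less; 81 pairs can be ranked in the gas phase, and in the conductor-like model of acetonitrile the ranking is unchanged in 73, reversed in none and lost, as too close, in 8; this pair was itself counted.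

For one more pair from the class, the difference in the conductor-like model of acetonitrile can be put equal to the one in the gas phase, a rule that is off by 0.6 kcal/mol or less eight times out of ten; of the 81 ranked pairs the ranking survives in 73; the 0.2 kcal/mol of a difference compares with 0.4 kcal/mol for a reaction energy on its own: at least double; whether the continuum model is right in itself, these counts do not say.

In this pair the difference changes by 0.3 kcal/mol, within the rule's 0.6 kcal/mol; and the trifluoromethyl member keeps the lower reaction energy from the gas phase to the conductor-like model of acetonitrile.

How often such an estimate holds was counted on some computed cases of the class; for further cases it may hold less often.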